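`C[C:5](=[O:8])[C:6](C(F)(F)F)=[C:3]=[O:4].[CH:2]#[CH:7]`

Two things stay the same in both reactions: the partner `C#C`, and the ketene frame with its acetyl group, running through O8, C5, C6, C3 and O4. Drawn with a trifluoromethyl group, the reaction is `C[C:5](=[O:8])[C:6](C(F)(F)F)=[C:3]=[O:4].[CH:2]#[CH:7]>>C[c:5]1[o:8][cH:2][cH:7][c:3](=[O:4])[c:6]1C(F)(F)F`. Drawn with an isopropyl group, it is `CC(C)[C:6]([C:5](C)=[O:8])=[C:3]=[O:4].[CH:2]#[CH:7]>>CC(C)[c:6]1[c:5](C)[o:8][cH:2][cH:7][c:3]1=[O:4]`. In each, O8-C2 forms and C3-C7 forms. Each product is a six-membered ring that holds one oxygen in the ring and a carbonyl group opposite it.

What, then, is changed, and where does it sit? The one difference is the group on C6: trifluoromethyl in one member, isopropyl in the other. C6 forms no new bond. It stands next to C3, the carbon that forms C3-C7, and next to C5, the carbon that carries O8. The group is thus one atom away from one end of a forming bond and two atoms away from O8-C2.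

That leaves several questions open. How high is the barrier in each member? How far has each new bond come at the transition state? Do the charges on the reacting atoms differ? Where does each step end?

The barrier comes first. For all the energies here, the level is ωB97M-V/def2-TZVP//B3LYP-D3(BJ)/def2-SVP in the gas phase and the energies are given in electronic energy, unless something else is named; a barrier is counted from the separated molecules. Between the two members, going from the trifluoromethyl member to the isopropyl member raises the barrier in electronic energy above the separated molecules at ωB97M-V/def2-TZVP//B3LYP-D3(BJ)/def2-SVP in the gas phase by 3.2 kcal/mol, from 22.4 kcal/mol to 25.6 kcal/mol.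

What do the two transition states look like? For the description of the bonds, the bond orders are of Wiberg's kind, in the IAO basis and the charges are IAO charges, at B3LYP-D3(BJ)/def2-SVP. The new bond beside the group is C3-C7, and the other new bond is O8-C2. Which of these has come further in the trifluoromethyl member? In the optimised structure, at the transition state of the trifluoromethyl member, O8-C2 is less advanced than C3-C7.

How do the two members compare once they are set side by side, bond progress and charges included? Here the calculation finds that the two members are about the same in the mean share of their change in bond order that the two forming bonds have made, the charge on O8, the charge on C3, the charge on C2, the charge on C7 and the synchronicity, all at the transition state.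

Where on the path do these saddle points lie? The transition state is early in both members.

Where does each step end, once the ring is closed? For the two products, the reaction energy in electronic energy between the separate, relaxed molecules of the two sides at ωB97M-V/def2-TZVP//B3LYP-D3(BJ)/def2-SVP in the gas phase for the trifluoromethyl member, -56.4 kcal/mol, and that for the isopropyl member, -57.3 kcal/mol, are about the same.

What do the barriers come to at the level used for the geometries? There, the barrier in electronic energy above the separated molecules at B3LYP-D3(BJ)/def2-SVP in the gas phase for the trifluoromethyl member, 15.1 kcal/mol, is lower than that for the isopropyl member, 18.7 kcal/mol.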